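`F[C:7]F.C1CC[C:1](=[CH2:5])C1`

Look first at what sits around the reacting atoms. C7, the carbene carbon of `F[C]F`, carries two fluorines and nothing else. In `[CH2:5]=[C:1]1CCCC1` the double bond joins C5, a bare methylene end, to C1, a carbon of the five-membered ring, and C1 has two ring methylene groups as its other neighbours. The reaction as drawn is `F[C:7]F.C1CC[C:1](=[CH2:5])C1>>F[C:7]1(F)[CH2:5][C:1]12CCCC2`. As drawn, from left to right, this step is an addition of a singlet carbene to an alkene (cyclopropanation). C7 ends up bonded to both alkene carbons, so C7-C5 and C7-C1 form in this step and a three-membered ring closes. C1-C5 drops to a single bond, and C1 becomes the atom shared by both rings.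

The forecaster reasoned that the two fluorines would feed lone-pair density into the empty p orbital at C7 and leave a more selective carbene. It argued that the two alkyl arms on C1 should make the double bond a better donor toward that carbene. The forecaster concluded that the addition should still have a real barrier. The forecaster expected a strongly negative reaction energy, since a reactive carbene would become two ordinary single bonds. It reasoned that the new ring should give part of that back and that the fluorines should reduce the release further.

For what comes next, unless something else is named, an energy here is an electronic energy at ωB97M-V/def2-TZVP on geometries from B3LYP-D3(BJ)/def2-SVP in the gas phase, and a barrier is counted from the separated molecules. The calculation finds a barrier in electronic energy above the separated molecules at ωB97M-V/def2-TZVP//B3LYP-D3(BJ)/def2-SVP in the gas phase that comes to 4.7 kcal/mol for the addition. The blind forecast of 8.0 kcal/mol for the barrier in electronic energy above the separated molecules at ωB97M-V/def2-TZVP//B3LYP-D3(BJ)/def2-SVP in the gas phase was 3.3 kcal/mol too high.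

This one saddle point carries a different figure for each kind of energy quoted. Zero-point energy brings a barrier in electronic energy with zero-point energy above the separated molecules at ωB97M-V/def2-TZVP//B3LYP-D3(BJ)/def2-SVP in the gas phase that comes to 6.0 kcal/mol. Enthalpy gives a barrier in enthalpy above the separated molecules at ωB97M-V/def2-TZVP//B3LYP-D3(BJ)/def2-SVP in the gas phase that comes to 5.4 kcal/mol. Free energy comes next, with a barrier in free energy (harmonic, 1 atm) above the separated molecules at ωB97M-V/def2-TZVP//B3LYP-D3(BJ)/def2-SVP in the gas phase that comes to 17.1 kcal/mol. Going from electronic energy to free energy (harmonic, 1 atm) at B3LYP-D3(BJ)/def2-SVP in the gas phase raises the barrier, counted from the separated molecules, by 12.4 kcal/mol. The treatment of the low modes after Grimme gives a barrier in free energy (low modes after Grimme, 1 atm) above the separated molecules at ωB97M-V/def2-TZVP//B3LYP-D3(BJ)/def2-SVP in the gas phase that comes to 17.5 kcal/mol. The standard state of a free energy for dissolved molecules is the reference concentration at which every species is counted. On that footing the harmonic treatment gives a barrier in free energy (harmonic, 1 M) above the separated molecules at ωB97M-V/def2-TZVP//B3LYP-D3(BJ)/def2-SVP in the gas phase that comes to 15.2 kcal/mol. The low modes after Grimme on that footing give a barrier in free energy (low modes after Grimme, 1 M) above the separated molecules at ωB97M-V/def2-TZVP//B3LYP-D3(BJ)/def2-SVP in the gas phase that comes to 15.6 kcal/mol.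

The path ends on a reaction energy of -47.4 kcal/mol in electronic energy between the minima at the two ends of the path at ωB97M-V/def2-TZVP//B3LYP-D3(BJ)/def2-SVP in the gas phase. The same path shows a reaction energy of -50.0 kcal/mol in electronic energy between the minima at the two ends of the path at B3LYP-D3(BJ)/def2-SVP in the gas phase. The step delivers a reaction energy of -50.4 kcal/mol in electronic energy between the separate, relaxed molecules of the two sides at ωB97M-V/def2-TZVP//B3LYP-D3(BJ)/def2-SVP in the gas phase. The blind forecast of -52.0 kcal/mol for the reaction energy in electronic energy between the separate, relaxed molecules of the two sides at ωB97M-V/def2-TZVP//B3LYP-D3(BJ)/def2-SVP in the gas phase was 1.6 kcal/mol too low, which counts as a hit.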